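Question: for the rearrangement `[H]/[N:6]=[CH:5]/[O:3][CH2:1][C:2]#[N:7]>>[N:7]1=[C:2]([NH:6][CH:5]=[O:3])[CH2:1]1`, how high is the barrier at each level applied to the structures of this one saddle point?

At the saddle point the reacting atoms form a ring of six atoms: N6, C5, O3, C1, C2 and N7. The reactant `[H]/[N:6]=[CH:5]/[O:3][CH2:1][C:2]#[N:7]` is an open chain. The imine nitrogen N6 carries a hydrogen and is doubly bonded to C5; C5 is singly bonded to O3; O3 holds the methylene carbon C1; and C1 carries the cyano group made of C2 and N7. The product `[O:3]=[CH:5][NH:6][C:2]1=[N:7][CH2:1]1` has a small ring of three atoms, C1, C2 and N7, with a formamide group attached to C2 through N6.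

Reading the two drawings side by side gives the bond changes. N6-C2 forms, which ties the nitrogen end of the chain to the cyano carbon. C1-N7 forms and closes the small ring. O3-C1 breaks, which frees the oxygen from the methylene carbon. Three bonds adjust their order as drawn. C2-N7 is a triple bond in the reactant and a double bond in the product. C5-O3 rises to a double bond. N6-C5 drops to a single bond. All six changes belong to the same step.

Two things are open. How high is the saddle point above the reactant minimum? By how much does that number differ between the levels applied to these structures? The saddle point and the minima on both sides were optimised at B3LYP-D3(BJ)/def2-SVP, and every other level is a single point on them.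

An energy needs its convention: energies are given in electronic energy at B3LYP-D3(BJ)/def2-SVP in the gas phase, unless something else is named, and a barrier is counted from the minimum at the reactant end of the path.

Now the barriers: keeping the structures of the saddle point and of the minima on both sides as B3LYP-D3(BJ)/def2-SVP gave them, the barrier in electronic energy above the minimum at the reactant end of the path in the gas phase is 52.1 kcal/mol at B3LYP-D3(BJ)/def2-SVP, 52.9 kcal/mol at B3LYP/def2-SVP and 63.0 kcal/mol at M06-2X/def2-TZVP.

The reaction energies come next. The geometry's own level yields a 12.1 kcal/mol reaction energy in electronic energy between the minima at the two ends of the path at B3LYP-D3(BJ)/def2-SVP in the gas phase. With the dispersion term left out, the calculation gives an 11.9 kcal/mol reaction energy in electronic energy between the minima at the two ends of the path at B3LYP/def2-SVP//B3LYP-D3(BJ)/def2-SVP in the gas phase. The third level returns a 15.9 kcal/mol reaction energy in electronic energy between the minima at the two ends of the path at M06-2X/def2-TZVP//B3LYP-D3(BJ)/def2-SVP in the gas phase.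

The shifts of the barrier remain, in the same order of levels. As for the dispersion term, at B3LYP-D3(BJ)/def2-SVP, in electronic energy, the D3(BJ) dispersion term moves the barrier, counted from the minimum at the reactant end of the path, by 0.8 kcal/mol, which counts as about the same. For the remaining level, set against B3LYP-D3(BJ)/def2-SVP, M06-2X/def2-TZVP//B3LYP-D3(BJ)/def2-SVP raises the barrier, counted from the minimum at the reactant end of the path, by 10.9 kcal/mol, both in electronic energy in the gas phase.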